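I start at the reactant end, with both molecules whole. The reaction as drawn is `O=[C:6](O)[NH2:7].C/[N:9]=[CH:4]/N>>C[N:9]([C:6](=O)O)[CH:4](N)[NH2:7]`. I take the left side first. One partner is `O=[C:6](O)[NH2:7]`. Its C6 carries a doubly bonded oxygen, a hydroxyl group and the amino nitrogen N7. The other partner is `C/[N:9]=[CH:4]/N`. Its N9 bears a methyl group and is doubly bonded to C4, and C4 bears an amino group.

Now the right side. N9 carries the methyl group, C6 and C4. C4 carries two amino groups, and one of them is N7. C6 keeps its doubly bonded oxygen and its hydroxyl group. The methyl group stays on N9. I commit to the bookkeeping. C4-N7 forms. N9-C6 forms. C6-N7 breaks. C4-N9 drops to a single bond. That makes two bonds formed and one broken, and N7 has moved from C6 to C4. The four atoms C4, N7, C6 and N9 are the reacting atoms, and at the transition state they form a ring of four atoms.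

Three things are open. Where does the transition state lie? How high is it? Do N9-C6 and C6-N7 change together, or one after the other?

I fix my terms. Energies are given in electronic energy at B3LYP-D3(BJ)/def2-SVP in the gas phase, unless something else is named, and a barrier is counted from the complex of the two partners. The bond orders are of Wiberg's kind, in the IAO basis and the charges are IAO charges.

Now I look at the ring. Three of its sides carry the change, and I watch their lengths and bond orders. 50% into the stretch of the path in which the bonds change, the electronic energy at B3LYP-D3(BJ)/def2-SVP in the gas phase stands at 54.4 kcal/mol above the complex of the two partners; C4-N7 is 2.03 Å long (bond order 0.34), N9-C6 is 1.61 Å long (0.70), C6-N7 is 1.58 Å long (0.77).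

Next I look for the top of the path. The transition state comes at 56% of the stretch of the path in which the bonds change. Judged by how far the bond changes have come, the transition state is central. In the calculation the climb to it comes out as a barrier of 55.7 kcal/mol in electronic energy above the complex of the two partners at B3LYP-D3(BJ)/def2-SVP in the gas phase. Beside it stands a barrier of 54.1 kcal/mol in electronic energy above the complex of the two partners at ωB97M-V/def2-TZVP//B3LYP-D3(BJ)/def2-SVP in the gas phase.

That settles the first two questions. I turn to the third, and to the two bonds at C6. I want the place of each one on the path. N9-C6 is half changed at 40% of the stretch of the path in which the bonds change, and C6-N7 is half changed at 62% of that stretch. I state the sequence plainly. Along the path C6-N7 lags behind N9-C6.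

I go on along the path and look at the same three sides of the ring again. 100% into the stretch of the path in which the bonds change, the electronic energy at B3LYP-D3(BJ)/def2-SVP in the gas phase stands at 20.4 kcal/mol above the complex of the two partners; C4-N7 is 1.48 Å long (bond order 0.97), N9-C6 is 1.40 Å long (1.05), C6-N7 is 2.35 Å long (0.03). At 100% of that stretch the path is not yet at its end: the energy there lies 13.5 kcal/mol above the minimum at the product end of the path. The calculation gives a reaction energy in electronic energy between the minima at the two ends of the path at B3LYP-D3(BJ)/def2-SVP in the gas phase that comes to 6.9 kcal/mol.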